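`C/[CH:4]=[C:7](/C)[C:6](C)(C)[CH:1]=O`

Notes to self on the formyl shift. Bond bookkeeping: C1-C4 forms, C6-C1 breaks. In the same step C6-C7 rises to a double bond and C7-C4 drops to a single bond. The whole reaction with its labels is `C/[CH:4]=[C:7](/C)[C:6](C)(C)[CH:1]=O>>C[C@H:4]([CH:1]=O)[C:7](C)=[C:6](C)C`.

Reading the reactant `C/[CH:4]=[C:7](/C)[C:6](C)(C)[CH:1]=O`: C1 is the aldehyde carbon. It hangs on C6, which also carries two methyl groups. C6 is joined to C7, and C7 is double-bonded to C4. In the product `C[C@H:4]([CH:1]=O)[C:7](C)=[C:6](C)C` the aldehyde group stands on C4, and the double bond lies between C7 and C6. At the saddle point the reacting atoms C1, C4, C7 and C6 form a ring of four atoms.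

The saddle point and the minima on both sides of it were optimised at B3LYP-D3(BJ)/def2-SVP in the gas phase. Every other level here is a single point on those structures.

Questions to keep open. How high is the climb to this four-atom ring? What does each of the other levels say about it? How much energy separates the two ends of the path?

The convention comes next: unless something else is named, an energy here is an electronic energy at B3LYP-D3(BJ)/def2-SVP in the gas phase, and a barrier is counted from the minimum at the reactant end of the path.

Now the barriers, level by level: with the saddle point and the minima on both sides kept as optimised at B3LYP-D3(BJ)/def2-SVP, the barrier in electronic energy above the minimum at the reactant end of the path in the gas phase comes to 47.9 kcal/mol at B3LYP-D3(BJ)/def2-SVP, 47.2 kcal/mol at B3LYP/def2-SVP, 47.8 kcal/mol at M06-2X/def2-TZVP and 49.6 kcal/mol at ωB97M-V/def2-TZVP.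

The reaction energies come next, in the same order of levels. For the geometry's own level the calculation finds a reaction energy of -1.2 kcal/mol in electronic energy between the minima at the two ends of the path at B3LYP-D3(BJ)/def2-SVP in the gas phase. Leaving the dispersion term off yields a reaction energy of -2.1 kcal/mol in electronic energy between the minima at the two ends of the path at B3LYP/def2-SVP//B3LYP-D3(BJ)/def2-SVP in the gas phase. The third entry is a reaction energy of -0.5 kcal/mol in electronic energy between the minima at the two ends of the path at M06-2X/def2-TZVP//B3LYP-D3(BJ)/def2-SVP in the gas phase. The fourth is a reaction energy of -0.7 kcal/mol in electronic energy between the minima at the two ends of the path at ωB97M-V/def2-TZVP//B3LYP-D3(BJ)/def2-SVP in the gas phase.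

Then the shifts of the barrier against the geometry's own level. As computed, going from B3LYP-D3(BJ)/def2-SVP to B3LYP/def2-SVP//B3LYP-D3(BJ)/def2-SVP, in electronic energy in the gas phase, moves the barrier, counted from the minimum at the reactant end of the path, by 0.6 kcal/mol, which counts as about the same. Next in the row, going from B3LYP-D3(BJ)/def2-SVP to M06-2X/def2-TZVP//B3LYP-D3(BJ)/def2-SVP, in electronic energy in the gas phase, moves the barrier, counted from the minimum at the reactant end of the path, by 0.1 kcal/mol, which counts as about the same. To close the row, going from B3LYP-D3(BJ)/def2-SVP to ωB97M-V/def2-TZVP//B3LYP-D3(BJ)/def2-SVP, in electronic energy in the gas phase, raises the barrier, counted from the minimum at the reactant end of the path, by 1.7 kcal/mol.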